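`c1coc([C:6]2=[CH:3][C@H:1]3O[C@@H:4]2[CH:5]=[CH:9]3)n1`

Notes to self on this step. The reacting carbons C4 and C1 are the two bridgeheads of a bicycle, each carrying one hydrogen and each bonded to the same bridging oxygen, and an oxazole ring, joined through its carbon between oxygen and nitrogen, stands on C6, right next to C4. As drawn: `c1coc([C:6]2=[CH:3][C@H:1]3O[C@@H:4]2[CH:5]=[CH:9]3)n1>>[CH:9]#[CH:5].c1coc(-[c:6]2[cH:4]o[cH:1][cH:3]2)n1`. As drawn, from left to right, this step is a retro-Diels-Alder loss of an alkyne from a 7-oxanorbornadiene to a furan.

Left side: one molecule, with three bridges linking C1 and C4. One bridge is the oxygen. The second is C3 and C6, joined by a double bond, where C3 carries a hydrogen and C6 carries the oxazole. The third is C5 and C9, also joined by a double bond, each of these two carbons with one hydrogen and no other group. Right side: two molecules. One is ethyne, made of C9 and C5 with their hydrogens. The other is a furan bearing the oxazole, its five-membered ring made of C1, C3, C6, C4 and the oxygen. Two bonds break, C4-C5 and C1-C9, and no pair of atoms on the product side is newly joined. C9-C5 rises to a triple bond. In a Kekulé drawing of the furan, C4-C6 rises to a double bond, C3-C1 rises to a double bond, and C6-C3 drops to a single bond.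

Electronic energies in the gas phase are used throughout; reaction energies are differences between the separate, relaxed molecules of the two sides; only the level of the energy changes: the geometries are those of B3LYP-D3(BJ)/def2-SVP. From B3LYP-D3(BJ)/def2-SVP to B3LYP-D3(BJ)/def2-TZVP this step's reaction energy goes from 15.5 kcal/mol to 11.2 kcal/mol, a shift of -4.3 kcal/mol. Within the class, over 242 counted steps, the shift has its median at -4.5 kcal/mol; -6.1 kcal/mol to -3.8 kcal/mol holds eight of ten; this step is among those counted and lies inside that span. Given a further step of the class, take 4.5 kcal/mol off its reaction energy at B3LYP-D3(BJ)/def2-SVP to estimate the one at B3LYP-D3(BJ)/def2-TZVP; the margin is 1.6 kcal/mol (how far the span above reaches from its median); the margin is on the shift between the two levels alone, not on how accurate either level is. Applied to this step, the rule turns 15.5 kcal/mol into 11.0 kcal/mol (less 4.5 kcal/mol), where B3LYP-D3(BJ)/def2-TZVP gives 11.2 kcal/mol, a gap of 0.2 kcal/mol, inside the margin.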